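What does the step `C[CH:9]=[N+:8]=[N-:7].CC(C)N(C)[C:5]#[N:4]>>CC(C)N(C)[C:5]1=[N:4][N:7]=[N:8][C@@H:9]1C` build from its two molecules, and which bonds are new on the product side?

The left-hand molecule, `C[CH:9]=[N+:8]=[N-:7]`, carries a methyl group and one hydrogen on its diazo carbon C9; C9 is doubly bonded to N8, the formally positive central nitrogen, and N7 is the formally negative terminal nitrogen. The right-hand molecule, `CC(C)N(C)[C:5]#[N:4]`, has a cyano group whose carbon C5 bears an amino nitrogen with a methyl and an isopropyl group, and whose nitrogen N4 is terminal. The step drawn here, read from left to right, is a 1,3-dipolar cycloaddition of a diazo compound to a nitrile.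

The product, `CC(C)N(C)[C:5]1=[N:4][N:7]=[N:8][C@@H:9]1C`, is one neutral molecule with a ring of five atoms: C5, N4, N7, N8 and C9. Two bonds form: C9-C5 joins the two carbons, and N7-N4 joins the two terminal nitrogens. C9-N8 drops to a single bond. The triple bond C5-N4 of the cyano group is a double bond on the product side. The formal charges on N8 and N7 are gone. The amino nitrogen stands on ring atom C5. Ring atom C9 bears four different neighbours, namely hydrogen, the methyl group, N8 and C5, and is drawn as a stereocentre.

One set of geometries, optimised at B3LYP-D3(BJ)/def2-SVP, serves both levels; the comparison is of electronic energies in the gas phase; by reaction energy is meant the difference between the separate, relaxed molecules of the two sides. This step's reaction energy reads -24.4 kcal/mol at B3LYP-D3(BJ)/def2-SVP and -27.3 kcal/mol at ωB97M-V/def2-TZVP: a shift of -2.9 kcal/mol. Over 63 counted steps of this class, the median shift is -2.8 kcal/mol and eight of ten fall between -4.2 kcal/mol and -0.4 kcal/mol; this step, one of those counted, lies inside that span. As to a further step of the class, take 2.8 kcal/mol off its reaction energy at B3LYP-D3(BJ)/def2-SVP to estimate the one at ωB97M-V/def2-TZVP, with a margin of 2.4 kcal/mol, as far as that span reaches from the median; that margin is on the change of level alone. On this step: -24.4 kcal/mol less 2.8 kcal/mol gives -27.2 kcal/mol; the value computed at ωB97M-V/def2-TZVP is -27.3 kcal/mol, a gap of 0.1 kcal/mol, inside the margin.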